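`c1coc(-c2cc[c:1]([N:6]=[N+:2]=[N-:9])[n:8]c2)n1>>c1coc(-c2cc[c:1]3[n:6][n:2][n:9][n:8]3c2)n1`

`c1c[c:1]([N:6]=[N+:2]=[N-:9])[n:8]cc1C1CCCC1>>c1c[c:1]2[n:6][n:2][n:9][n:8]2cc1C1CCCC1`

One class holds both reactions shown: taken from left to right as drawn, either one is an azide-tetrazole ring closure.

Both reactions share one reacting core: a pyridine ring in which the carbon C1 stands next to the ring nitrogen N8 and carries an open azide chain, joined through N6 and running on through N2 to the terminal N9. In the oxazol-2-yl member and in the cyclopentyl member alike, this azide is the whole left-hand side, with a positive formal charge on N2 and a negative one on N9. The right-hand side of each is a single fused bicycle, in which a five-membered tetrazole ring of one carbon and four nitrogens shares an edge with the six-membered ring. The one new bond is N8-N9, and it closes the ring through C1, N6, N2, N9 and N8. As drawn, no bond is gone; the two formal charges are. N8 has two ring bonds on the left and three on the right. The one group changed is the substituent on the pyridine ring: oxazol-2-yl in one member, cyclopentyl in the other. On both sides it stands on a ring carbon separated from N8 by one ring carbon and from C1 by two, so it sits further off from the atoms whose bonds change.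

Two reaction energies within 1.0 kcal/mol of each other are too close to call; otherwise the more negative one is named as the lower; both reaction energies are defined alike: the difference between the reactant and the product, each at its lowest located minimum, with the left-hand side subtracted; gas phase and electronic energy are common to the four reaction energies; reactants and products keep the structures optimised at B3LYP-D3(BJ)/def2-SVP, at whichever level their energy is computed. The reaction energies at B3LYP-D3(BJ)/def2-SVP are 2.1 kcal/mol (the oxazol-2-yl member) and 0.6 kcal/mol (the cyclopentyl member): the cyclopentyl member is lower in reaction energy by 1.5 kcal/mol. At B3LYP-D3(BJ)/def2-TZVP the reaction energy of the oxazol-2-yl member is 2.2 kcal/mol and that of the cyclopentyl member 0.5 kcal/mol, so that the cyclopentyl member lies 1.7 kcal/mol lower. Run the cyclopentyl member's reaction forwards and the oxazol-2-yl member's backwards, on paper: the energy of that exchange is the cyclopentyl member's reaction energy less the oxazol-2-yl member's. Between B3LYP-D3(BJ)/def2-SVP and B3LYP-D3(BJ)/def2-TZVP the shifts in reaction energy are +0.1 kcal/mol for the oxazol-2-yl member, -0.1 kcal/mol for the cyclopentyl member; that takes the difference from -1.5 kcal/mol to -1.7 kcal/mol: a change of 0.2 kcal/mol. From 391 reactions of this class 447 pairs were formed and counted: the median sizes are 0.1 kcal/mol for the shift of a reaction energy and 0.1 kcal/mol for the change of a difference; in eight pairs out of ten the change stays at 0.3 kcal/mol or less; for the 162 pairs that can be ranked at B3LYP-D3(BJ)/def2-SVP, the ranking at B3LYP-D3(BJ)/def2-TZVP is the same in 153, reversed in none and too close to call in 9; this pair is one of the pairs counted for the class. Given a further pair from this class, the difference at B3LYP-D3(BJ)/def2-SVP is kept as the estimate at B3LYP-D3(BJ)/def2-TZVP, with 0.3 kcal/mol either way covering eight cases out of ten; the ranking is kept in 153 of 162 ranked pairs; in this class one reaction energy alone shifts no more than a difference changes: 0.1 kcal/mol against 0.1 kcal/mol in the median; what is measured is the change of level, not the error of either level. This pair: a change of 0.2 kcal/mol in the difference, within the 0.3 kcal/mol that covers eight pairs in ten; at B3LYP-D3(BJ)/def2-SVP as at B3LYP-D3(BJ)/def2-TZVP, the lower reaction energy belongs to the cyclopentyl member.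

How often such an estimate holds was counted on some computed cases of the class; for further cases it may hold less often.

With the geometries unchanged, a better level, ωB97M-V/def2-TZVP, gives reaction energies of -3.7 kcal/mol for the oxazol-2-yl member and -5.3 kcal/mol for the cyclopentyl member. In electronic energy each step is therefore downhill, not uphill.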